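In `C[C@@:4]1([CH:3]=O)[CH:5]=[CH:1][CH:8]=[C:7]1c1cccnc1>>C[C:4]1=[CH:5][CH:1]=[CH:8][C@:7]1(c1cccnc1)[CH:3]=O` one bond has to form, C3-C7, and one has to break, C3-C4. As drawn, from left to right, this step is a [1,5]-sigmatropic shift of an acyl group around a cyclopentadiene ring.

The reactant is a cyclopentadiene whose five ring carbons run C4, C5, C1, C8, C7 and back to C4. C4 is the one saturated ring carbon and a stereocentre. It carries a methyl group and a formyl group, and C3 is the carbon of that formyl group, bearing one hydrogen and a doubly bonded oxygen. C1-C5 and C7-C8 are the two ring double bonds, and C8-C1 is the single bond between them. C5, C1 and C8 each carry one hydrogen. C7 carries a pyridine ring, attached through a carbon that has one further carbon between it and the ring nitrogen. C4 and C7 are direct neighbours in the five-membered ring, and the two ends of the new and the old bond at C3 lie on these two adjacent carbons.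

Reactant and product are isomers. C3 keeps its hydrogen and its oxygen, and no bond of the methyl group or the pyridine ring changes as drawn. The ring double bonds change places: C1-C5 drops to a single bond and C4-C5 rises to a double bond, while C7-C8 drops to a single bond and C8-C1 rises to a double bond. New in the product is the C3-C7 bond: C7 is now the saturated ring carbon and the stereocentre, bearing the formyl group and the pyridine ring, and C4 bears the methyl group on a ring double bond.

Barriers from the reactant at its lowest located minimum, in electronic energy, in the gas phase, on geometries optimised at B3LYP-D3(BJ)/def2-SVP. Between B3LYP-D3(BJ)/def2-SVP and ωB97M-V/def2-TZVP this step's barrier moves by 0.0 kcal/mol: from 16.7 kcal/mol to 16.7 kcal/mol. For that change the class's median is +2.2 kcal/mol over 136 steps computed alike; eight of ten lie between 0.0 kcal/mol and +3.3 kcal/mol; this step lies at the lower edge of that span. In eight of ten or more of these steps the class's median, added to the barrier at B3LYP-D3(BJ)/def2-SVP, gave the barrier at ωB97M-V/def2-TZVP to within 2.2 kcal/mol: on a next step of the class computed alike allow for that much. For this step too the sum came within the allowance: 18.9 kcal/mol, 2.2 kcal/mol from its barrier at ωB97M-V/def2-TZVP; with nothing added the two barriers lie 0.0 kcal/mol apart; this step is one of the 136 steps counted.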